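`C[Si](C)(C)[C:3]1=[C:9](C)[CH2:1][C:6](=[O:5])[CH2:8]1`

A trimethylsilyl group sits on C3 and a methyl group sits on C9, and these two carbons share the one carbon-carbon double bond of the five-membered ring in `C[Si](C)(C)[C:3]1=[C:9](C)[CH2:1][C:6](=[O:5])[CH2:8]1`. Each of them has a methylene neighbour in the ring: C8 is bonded to C3, and C1 is bonded to C9. Both methylene carbons are bonded to C6, the ketone carbon, which carries O5 by a double bond and bears no hydrogen. The reaction as drawn is `C[Si](C)(C)[C:3]1=[C:9](C)[CH2:1][C:6](=[O:5])[CH2:8]1>>C[Si](C)(C)[C:3]([C:9](C)=[CH2:1])=[CH2:8].[C-:6]#[O+:5]`. The step drawn here, read from left to right, is a cheletropic loss of carbon monoxide from a cyclic ketone to a diene. The ring is unsymmetrical as drawn: the way from C6 through C8 reaches the silicon-bearing carbon, and the way from C6 through C1 reaches the methyl-bearing carbon. Two bonds break, C8-C6 and C1-C6, and these are the two bonds that hold C6 in the ring. No bond forms between atoms that were unbonded in the ketone. C8-C3 rises to a double bond, C9-C1 rises to a double bond, and C3-C9 drops to a single bond. C6-O5, a double bond in the ketone, is drawn as a triple bond in `[C-:6]#[O+:5]`, with a formal negative charge on C6 and a formal positive charge on O5. The other product, `C[Si](C)(C)[C:3]([C:9](C)=[CH2:1])=[CH2:8]`, is an open chain: C3 now bears the silicon group and the methylene end C8, and C9 now bears the methyl group and the methylene end C1. C1 and C8 each keep their two hydrogens, and the silicon keeps its three methyl groups. Geometries from B3LYP-D3(BJ)/def2-SVP; on them electronic energies in the gas phase, barriers from the reactant at its lowest located minimum. This step's barrier is 55.4 kcal/mol at M06-2X/def2-TZVP and 57.8 kcal/mol at ωB97M-V/def2-TZVP: it moves by +2.4 kcal/mol. The 378 steps of its class computed alike show +2.4 kcal/mol in the median for that change, eight of ten between +2.0 kcal/mol and +2.7 kcal/mol: this step lies inside that span. A next step of this class computed alike: its barrier at M06-2X/def2-TZVP plus the class's median, give or take 0.4 kcal/mol, is what to expect at ωB97M-V/def2-TZVP: it held in eight of ten or more of these steps. For this step too the sum came within the allowance: 57.8 kcal/mol, 0.0 kcal/mol from its barrier at ωB97M-V/def2-TZVP.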